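I start with the drawing: `c1ccc([C:1]#[N+:6][S-:4])cc1.C[C:3]#[C:2]C(F)F>>C[c:3]1[s:4][n:6][c:1](-c2ccccc2)[c:2]1C(F)F`. One partner is `[S-:4][N+:6]#[C:1]c1ccccc1`, and its phenyl group sits on C1. C1 is bonded to N6, and N6 is bonded to S4. The other partner is `C[C:3]#[C:2]C(F)F`, with a methyl group on C3 and a difluoromethyl group on C2. The second member carries a dimethoxymethyl group on C1 instead: `COC(C#[N+][S-])OC`. The alkyne is the same in both.

Now the bonds. C1-C2 forms, and S4-C3 forms. The product `C[c:3]1[s:4][n:6][c:1](-c2ccccc2)[c:2]1C(F)F` has a five-membered ring. The varied group therefore stands directly on a reacting atom, C1, and that is the place I keep in view.

What should that change do? From the structures one would expect the phenyl group to conjugate with the triple bond of the reactant. The forecaster reasoned that this conjugation would be partly lost at the transition state. It argued that the dimethoxymethyl group could not conjugate with the dipole and would lose nothing there. It also thought that the phenyl ring would deepen the complex and would add to a barrier counted from that point. The forecaster concluded that the dimethoxymethyl member would have the lower barrier; it also guessed a value for the gap.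

Energies are given in electronic energy at ωB97M-V/def2-TZVP//B3LYP-D3(BJ)/def2-SVP in the gas phase and a barrier is counted from the complex of the two partners, unless something else is named. Now the ranking of the two members: the blind forecast that the dimethoxymethyl member would have the lower barrier holds: the barrier in electronic energy above the complex of the two partners at ωB97M-V/def2-TZVP//B3LYP-D3(BJ)/def2-SVP in the gas phase for the phenyl member, 17.6 kcal/mol, is higher than that for the dimethoxymethyl member, 14.6 kcal/mol. The blind forecast of 2.0 kcal/mol for the gap by which the dimethoxymethyl member would lie below the other, both barriers taken in electronic energy above the complex of the two partners at ωB97M-V/def2-TZVP//B3LYP-D3(BJ)/def2-SVP in the gas phase, came out 1.0 kcal/mol too small, which counts as a hit.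

I fix the effect itself. In the calculation, the barrier in electronic energy above the complex of the two partners at ωB97M-V/def2-TZVP//B3LYP-D3(BJ)/def2-SVP in the gas phase of the dimethoxymethyl member lies 3.0 kcal/mol below that of the phenyl member.

Next I look at each transition state. Bond orders are Wiberg bond orders in the IAO basis, at B3LYP-D3(BJ)/def2-SVP. The bond on the changed atom is C1-C2, and the bond to ask about then is S4-C3. I weigh one against the other with the phenyl group in place. S4-C3 and C1-C2 are about equally far along at the transition state of the phenyl member. I look again with the other group: at the transition state of the dimethoxymethyl member, C1-C2 and S4-C3 are about equally far along.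

Where on the path do these saddle points stand? The transition state is early in both members. I set the two members side by side: the two members are about the same in the mean share of their change in bond order that the two forming bonds have made, the share of its change in bond order that C1-C2 has made, the share of its change in bond order that S4-C3 has made and the synchronicity, all at the transition state.

I move on to the far end of the path, where the ring is closed. There, the reaction energy in electronic energy between the minima at the two ends of the path at ωB97M-V/def2-TZVP//B3LYP-D3(BJ)/def2-SVP in the gas phase for the dimethoxymethyl member, -83.5 kcal/mol, is lower than that for the phenyl member, -79.9 kcal/mol.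

One check on the barriers remains. The calculation also has a 15.7 kcal/mol barrier in electronic energy above the complex of the two partners at B3LYP-D3(BJ)/def2-SVP in the gas phase for the phenyl member. Beside it stands a 12.1 kcal/mol barrier in electronic energy above the complex of the two partners at B3LYP-D3(BJ)/def2-SVP in the gas phase for the dimethoxymethyl member.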